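`CC[C@@:7]1(c2ccccc2F)[CH2:2][C:1](=O)[O:5]1>>CC[C:7](c1ccccc1F)=[CH2:2].O=[C:1]=[O:5]`

`CC[C@@:7]1(C2CC2)[CH2:2][C:1](=O)[O:5]1>>CC[C:7](C1CC1)=[CH2:2].O=[C:1]=[O:5]`

The pair shown is made of two reactions of a single class: from left to right as drawn, a loss of carbon dioxide from a beta-lactone ([2+2] cycloreversion to an alkene) each time.

The single change between the two structures is the group on C7: a 2-fluorophenyl ring in the 2-fluorophenyl member, a cyclopropyl ring in the cyclopropyl member. On the left-hand side of each reaction stands one molecule, a beta-lactone with a four-membered ring. Going round that ring, C7 is bonded to C2, C2 to C1, C1 to O5 and O5 back to C7; C1 also carries the carbonyl oxygen, and C7 carries an ethyl group beside the changed group. On the right-hand side stand two separate molecules, an alkene and carbon dioxide. In both members the bonds C2-C1 and C7-O5 break, and the ring is gone. The C2-C7 bond rises to a double bond, which is the alkene, with C2 as its methylene end. The O5-C1 bond rises to a double bond, and C1 with its two oxygens makes up the carbon dioxide. The changed group sits on C7 itself, an atom whose bonds change, on both sides: in the ring on the left, and on the alkene carbon at the double bond on the right.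

In the solvent model no structure is relaxed again: reactants and products stand as optimised in the gas phase; either member's reaction energy is a difference between the separate, relaxed molecules of the two sides: right-hand side less left-hand side; reaction energies are ranked with their signs, the more negative being the lower, and not ranked at 1.0 kcal/mol or less apart; the four reaction energies are electronic energies, computed at B3LYP-D3(BJ)/def2-SVP.

Taken in the gas phase, the reaction energy is -5.9 kcal/mol in the 2-fluorophenyl member's case and -4.7 kcal/mol in the cyclopropyl member's: a difference of 1.2 kcal/mol, and the 2-fluorophenyl member lies lower.

In a conductor-like polarizable continuum model of toluene the reaction energy of the 2-fluorophenyl member is -4.7 kcal/mol and that of the cyclopropyl member -3.3 kcal/mol: the 2-fluorophenyl member is lower in reaction energy by 1.4 kcal/mol.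

Subtracting the 2-fluorophenyl member's reaction energy from the cyclopropyl member's gives the energy of a formal exchange: the cyclopropyl member's reaction forwards, the 2-fluorophenyl member's backwards.

The step from the gas phase to the conductor-like model of toluene changes the reaction energy of the 2-fluorophenyl member by +1.2 kcal/mol and that of the cyclopropyl member by +1.4 kcal/mol; the difference between the two changes by 0.2 kcal/mol, from +1.2 kcal/mol to +1.4 kcal/mol.

Within the class (196 counted pairs from 106 reactions), a pair's difference changes by a median of 0.3 kcal/mol, against 1.4 kcal/mol for a reaction energy alone, both as sizes; in eight pairs out of ten the change is 0.5 kcal/mol or less; of 140 pairs with a lower member in the gas phase, that member is still the lower in the conductor-like model of toluene in 133, the other one in none, and the call is too close in 7; that count includes this pair.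

Looking ahead to the next pair of this class, the difference in the gas phase serves as the estimate in the conductor-like model of toluene, to within 0.5 kcal/mol eight times out of ten; the lower member stays the lower in 133 of 140 pairs that can be ranked; single reaction energies are shifted at least twice as much, 1.4 kcal/mol against 0.3 kcal/mol in the median; the accuracy of the continuum model is not what these counts test.

Held against that rule, this pair's difference changes by 0.2 kcal/mol, within the rule's 0.5 kcal/mol; and the 2-fluorophenyl member keeps the lower reaction energy from the gas phase to the conductor-like model of toluene.

How often such an estimate holds was counted on some computed cases of the class; for further cases it may hold less often.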